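Let us put the structures on the board. The alkene is `CO/[CH:3]=[CH:6]/C#N`, the same in all four members, and the methoxy member brings the ring `CO[c:9]1[cH:2][cH:1][cH:4]o1`. The two ring carbons next to the ring oxygen are C4 and C9. C4 carries a hydrogen, and C9 carries the group that we vary. On the alkene, C3 bears a methoxy group and C6 bears the cyano group. We write the whole reaction for the methoxy member as `CO[c:9]1o[cH:4][cH:1][cH:2]1.CO/[CH:3]=[CH:6]/C#N>>CO[C@@:9]12O[C@@H:4]([CH:1]=[CH:2]1)[C@@H:3](OC)[C@@H:6]2C#N`. Two bonds form, C9-C6 and C4-C3, and the reacting atoms make a ring of six atoms at the transition state. In the same step, C2-C1 rises to a double bond, while C9-C2, C1-C4 and C6-C3 each drop to a single bond.

What differs is the group on C9, a carbon that takes up one of the new bonds. The methylthio member starts from `CSc1ccco1`, the chloro member from `Clc1ccco1`, and the bromo member from `Brc1ccco1`. So two members attach the group through oxygen or sulfur, and two carry a halogen directly on the ring.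

Before any number, let us retell what a forecaster expected from the drawings alone. The forecaster reasoned that the cyano group would pull density out of the double bond. It reasoned that the barrier would fall as the group on C9 donates more strongly into the ring. The forecaster thought that methoxy would be the strongest lone-pair donor of the four and would give the lowest barrier. The forecaster argued that the methylthio member should come second because its lone pair would overlap poorly with the ring carbons. The forecaster judged that the halogens would deactivate the ring relative to those two groups. It reasoned that bromine would withdraw less strongly than chlorine, and it expected that the chloro member would have the highest barrier.

Now we need energies. Barriers are counted from the separated molecules; unless something else is named they are given in electronic energy, in the gas phase, at ωB97M-V/def2-TZVP//B3LYP-D3(BJ)/def2-SVP. The members are compared by their exo transition states, and the endo ones are left out. Here is the order of the four climbs. The blind forecast that the barriers would rise in the order the methoxy member, the methylthio member, the bromo member and the chloro member holds as far as the calculation tells them apart: in rising order of the barrier in electronic energy above the separated molecules at ωB97M-V/def2-TZVP//B3LYP-D3(BJ)/def2-SVP in the gas phase: the methoxy member, 22.3 kcal/mol; the methylthio member, 25.9 kcal/mol; the chloro member, 28.2 kcal/mol, and the bromo member, 28.5 kcal/mol, about the same. The calculation spreads the four over a range of 6.2 kcal/mol between the lowest and the highest value of the barrier in electronic energy above the separated molecules at ωB97M-V/def2-TZVP//B3LYP-D3(BJ)/def2-SVP in the gas phase in the series.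

We move on to the two sides of the reaction. In rising order of the reaction energy in electronic energy between the separate, relaxed molecules of the two sides at ωB97M-V/def2-TZVP//B3LYP-D3(BJ)/def2-SVP in the gas phase: the methoxy member, -11.1 kcal/mol; the chloro member, -9.4 kcal/mol, and the bromo member, -9.2 kcal/mol, about the same; the methylthio member, -7.6 kcal/mol. Does the reaction energy go along with the barrier here? Among the four members, in three of the five pairs that differ in both, the lower barrier in electronic energy above the separated molecules at ωB97M-V/def2-TZVP//B3LYP-D3(BJ)/def2-SVP in the gas phase goes with the lower reaction energy between the separate, relaxed molecules of the two sides, in the other two with the higher: the two do not go one way together.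

We turn to the saddle point itself, and to our terms for it. By bond order is meant the Wiberg bond order in the IAO basis, by charge the IAO charge, at B3LYP-D3(BJ)/def2-SVP. In the calculation, the transition state is central in all four members. We take the two new bonds in turn. In rising order of the share of its change in bond order that C9-C6 has made at the transition state: the methoxy member, 22%, and the methylthio member, 26%, about the same; the bromo member, 33%, and the chloro member, 33%, about the same. In rising order of the share of its change in bond order that C4-C3 has made at the transition state: the bromo member, 62%, and the chloro member, 62%, about the same; the methoxy member, 73%, and the methylthio member, 75%, about the same. We can check two members one at a time. At the transition state of the methoxy member, C9-C6 is less advanced than C4-C3, and C4-C3 is further along than C9-C6 at the transition state of the chloro member.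

Now the distance at C9-C6 in the four saddle points. In rising order of the length of C9-C6 at the transition state: the bromo member, 2.36 Å, and the chloro member, 2.36 Å, about the same; the methylthio member, 2.51 Å; the methoxy member, 2.56 Å. Does that distance go along with the barrier? Among the four members, in every pair that differs in both, the lower barrier in electronic energy above the separated molecules at ωB97M-V/def2-TZVP//B3LYP-D3(BJ)/def2-SVP in the gas phase goes with the longer C9-C6 distance at the transition state.

Now the charges on the two carbons of that forming bond. In rising order of the charge on C9 at the transition state: the methylthio member, 0.11 e, and the bromo member, 0.12 e, about the same; the chloro member, 0.18 e; the methoxy member, 0.45 e. Across the forming bond, in rising order of the charge on C6 at the transition state: the methoxy member, -0.35 e; the methylthio member, -0.32 e; the bromo member, -0.28 e, and the chloro member, -0.28 e, about the same. Does the charge on C6 go along with the barrier? Among the four members, in every pair that differs in both, the lower barrier in electronic energy above the separated molecules at ωB97M-V/def2-TZVP//B3LYP-D3(BJ)/def2-SVP in the gas phase goes with the more negative charge on C6 at the transition state.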